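`C/[CH:2]=[C:8](N)\[C:7](C)=[CH:9]\O`

One new bond has to be made here: C9-C2 forms, and nothing is broken outright. The open chain `C/[CH:2]=[C:8](N)\[C:7](C)=[CH:9]\O` carries two double bonds as drawn, C8-C2 and C7-C9, joined through C8-C7. C2 is the chain end that bears a methyl group. C9 is the other end and bears the hydroxyl group. The amino group stands on C8 and a further methyl group on C7. When the two ends meet, C8-C2 drops to a single bond, C7-C9 drops to a single bond, and C8-C7 rises to a double bond. The product `C[CH:2]1[CH:9](O)[C:7](C)=[C:8]1N` is a cyclobutene in which the amino group and the methyl group sit on the new double bond.

At the saddle point the reacting atoms C2, C8, C7 and C9 form a ring of four atoms. The saddle point and the minima on both sides of it were optimised at one level only, and the other levels take over those structures unchanged.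

How high is the climb from the open chain to that four-atom ring? Does the closed product end above or below the chain? How much does each answer move when the level is changed?

A word on conventions before any energy: the level is B3LYP-D3(BJ)/def2-SVP in the gas phase and the energies are given in electronic energy, unless something else is named; a barrier is counted from the minimum at the reactant end of the path. For the ring closure the calculation gives a barrier in electronic energy above the minimum at the reactant end of the path at B3LYP-D3(BJ)/def2-SVP in the gas phase that comes to 33.7 kcal/mol. Between the two ends of the path it gives a 4.9 kcal/mol reaction energy in electronic energy between the minima at the two ends of the path at B3LYP-D3(BJ)/def2-SVP in the gas phase.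

Now the second level, on the same structures. There the calculation gives a barrier in electronic energy above the minimum at the reactant end of the path at M06-2X/def2-TZVP//B3LYP-D3(BJ)/def2-SVP in the gas phase that comes to 36.7 kcal/mol. As for the shift, set against B3LYP-D3(BJ)/def2-SVP, M06-2X/def2-TZVP//B3LYP-D3(BJ)/def2-SVP raises the barrier, counted from the minimum at the reactant end of the path, by 3.0 kcal/mol, both in electronic energy in the gas phase. For chain against ring, this level gives a 4.1 kcal/mol reaction energy in electronic energy between the minima at the two ends of the path at M06-2X/def2-TZVP//B3LYP-D3(BJ)/def2-SVP in the gas phase.

The third level comes next. For the same closure the calculation gives a barrier in electronic energy above the minimum at the reactant end of the path at ωB97M-V/def2-TZVP//B3LYP-D3(BJ)/def2-SVP in the gas phase that comes to 35.4 kcal/mol. As for its shift, set against B3LYP-D3(BJ)/def2-SVP, ωB97M-V/def2-TZVP//B3LYP-D3(BJ)/def2-SVP raises the barrier, counted from the minimum at the reactant end of the path, by 1.7 kcal/mol, both in electronic energy in the gas phase. For chain against ring, the calculation gives a 2.5 kcal/mol reaction energy in electronic energy between the minima at the two ends of the path at ωB97M-V/def2-TZVP//B3LYP-D3(BJ)/def2-SVP in the gas phase.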